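Let us start at the reactant end of the path and simply read what is drawn on the board: `[H]/[N:8]=[N:2]\C(C)(C)[C:5](C=O)=[CH2:1]`. We have a diazene unit, N8 double-bonded to N2, with the hydrogen on N8. N2 hangs on a quaternary carbon that carries two methyl groups, and that same carbon is joined to C5. C5 bears the aldehyde group and is double-bonded to the terminal methylene carbon C1. Nothing links C1 and N2 yet.

Now the product, `[H]/[N:8]=[N+:2]1\C(C)(C)/[C:5](=C\[O-])[CH2:1]1`. C1 is bonded to N2, so a four-membered ring has closed, made of the nitrogen, the quaternary carbon and two further carbons. In the drawing N2 carries a formal positive charge and keeps its double bond to N8 outside the ring. C5-C1 drops to a single bond, the double bond moves to the position between C5 and the former aldehyde carbon, and the oxygen ends singly bonded, with a formal negative charge.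

As drawn, then, one bond forms, C1-N2, and that is the one we can follow in length and in bond order along the way. What do we want to know? How high is the climb? Where on the path does the transition state lie? Do the bond changes come in one go or in separate phases? And what does the product end of the path look like in energy?

Two conventions go on the board, so that we all read the numbers alike. For the energies, the level is B3LYP-D3(BJ)/def2-SVP in the gas phase and the energies are given in electronic energy, unless something else is named; a barrier is counted from the minimum at the reactant end of the path. For the bonding, by bond order is meant the Wiberg bond order in the IAO basis.

We walk from left to right and keep our eyes on the gap between the methylene carbon and the ring nitrogen. At our opening stop, 23% into the stretch of the path in which the bonds change, the electronic energy at B3LYP-D3(BJ)/def2-SVP in the gas phase stands at 21.1 kcal/mol above the minimum at the reactant end of the path; C1-N2 is 2.28 Å long (bond order 0.12).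

Next we ask how the changes are spread along the path, and the computed bond orders tell us that along the path the bonds change in one stage. For the new bond itself, C1-N2 reaches half of its change at 63% of the stretch of the path in which the bonds change.

The next thing to look for is the top of the profile. In the calculation the transition state lies at 75% of that stretch, and judged by how far the bond changes have come, the transition state is late.

How high is that top? The path's own profile has a barrier in electronic energy above the minimum at the reactant end of the path at B3LYP-D3(BJ)/def2-SVP in the gas phase that comes to 40.6 kcal/mol. A single-point energy on the same geometries yields a barrier in electronic energy above the minimum at the reactant end of the path at ωB97M-V/def2-TZVP//B3LYP-D3(BJ)/def2-SVP in the gas phase that comes to 46.7 kcal/mol.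

What remains is the far side of the saddle, where the ring is drawn closed and the charges are drawn apart. We look again at the contact between C1 and N2 and at the energy there: 99% into the stretch of the path in which the bonds change, the electronic energy at B3LYP-D3(BJ)/def2-SVP in the gas phase stands at 36.7 kcal/mol above the minimum at the reactant end of the path; C1-N2 is 1.56 Å long (bond order 0.86).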